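Bonds made and broken in `COc1cccc([C:5]2=[C:1](C)[CH2:9][S:8](=O)(=O)[CH2:7]2)c1>>COc1cccc([C:5]([C:1](C)=[CH2:9])=[CH2:7])c1.O=[S:8]=O`: C9-S8 and C7-S8 break, and no bond forms between atoms that start apart. C9-C1 rises to a double bond, C5-C7 rises to a double bond, and C1-C5 drops to a single bond. Those five bonds are all that change: two bonds to sulfur are lost, and one carbon-carbon double bond in the framework gives way to two.

Reactant: `COc1cccc([C:5]2=[C:1](C)[CH2:9][S:8](=O)(=O)[CH2:7]2)c1`. It is a five-membered ring of C5, C1, C9, S8 and C7. S8 carries two oxygens, each doubly bonded, and its two remaining bonds go to the methylene carbons C7 and C9. C5 and C1 are the alkene carbons, joined by the only double bond in the ring. C5 bears a methoxyphenyl group, with the methoxy group meta to the point of attachment; C1 bears a methyl group. Note that the two halves of the ring differ: C7 is attached to the aryl-bearing carbon, C9 to the methyl-bearing one. So C7-S8 and C9-S8 are two distinct bonds, even though each joins sulfur to a methylene carbon.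

Now read across the arrow. On the product side C7 is double-bonded to C5, C9 is double-bonded to C1, and C1 and C5 are joined by a single bond. Sulfur leaves with both oxygens as `O=S=O`, and the four carbons C7, C5, C1 and C9 remain as an open chain, the diene `[CH2:9]=[C:1](C)[C:5](=[CH2:7])c1cccc(OC)c1`, with C7 and C9 as its methylene ends. No bond to the aryl ring or to the methyl group changes. One ring goes in, two molecules come out. How high is the saddle point between them?

Energies are electronic, at B3LYP-D3(BJ)/def2-SVP; the barrier is counted from the minimum at the reactant end of the path; each number in a solvent rests on single points at the gas-phase geometries and is set against the gas phase; 0.5 kcal/mol or less counts as about the same.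

For this ring opening the calculation gives a barrier of 19.7 kcal/mol in the gas phase.

For acetonitrile, the conductor-like model raises the barrier by 2.6 kcal/mol; SMD raises it by 2.9 kcal/mol.

For toluene, the conductor-like model raises the barrier by 1.5 kcal/mol; SMD raises it by 1.7 kcal/mol.

In the conductor-like model the barrier comes out 1.1 kcal/mol higher in acetonitrile than in toluene.

The charges are IAO charges.

The labelled atoms are the ring carbons C1, C5, C7 and C9 and the sulfur S8; at them C9-S8 and C7-S8 break, C9-C1 and C5-C7 rise to double bonds, and C1-C5 drops to a single bond.

At the transition state the labelled atoms bear 0.62 e less charge, signs aside, than at the reactant end of the path.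

In every 100 steps computed alike whose labelled atoms bear over 0.10 e less charge, signs aside, at the transition state, acetonitrile in the conductor-like model lowers the barrier in 31, raises it in 33 and leaves it about the same in 36: this step belongs to the 33 with the higher barrier; in SMD acetonitrile raises this step's barrier. With the geometries unchanged, a better level, ωB97M-V/def2-TZVP, gives this step a gas-phase barrier of 34.4 kcal/mol.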